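Which groups sit on the reacting atoms? In `FC(F)[CH2:8][OH:7]`, C8 carries O7 with its H7, the hydrogen H8 and a difluoromethyl group. In `N#Cc1cccc([N:9]=[CH2:5])c1`, C5 is a methylene end doubly bonded to N9, and N9 is attached to a benzene ring that bears a cyano group.

What must change? The reaction as drawn is `FC(F)[CH2:8][OH:7].N#Cc1cccc([N:9]=[CH2:5])c1>>FC(F)[CH:8]=[O:7].N#Cc1cccc([NH:9][CH3:5])c1`. The step drawn here, read from left to right, is an uncatalysed transfer of two hydrogens from an alcohol to an imine. H8-C5 and H7-N9 form; H8-C8 and O7-H7 break. C8-O7 gains double-bond character and C5-N9 drops to a single bond.

How high should the barrier be, judged from the structures alone? The forecaster reasoned that the difluoromethyl group would make H8 a poorer hydride and O7 more acidic. It reasoned that the cyano group would make C5 more electrophilic and N9 less basic. The forecaster concluded that the net barrier would stand somewhat above that of a plain alcohol with a plain imine.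

And which side should be favoured? The forecaster reasoned that hydrogenating an imine would release more energy than hydrogenating an aldehyde. It expected the difluoromethyl group to trim that gain by destabilising the new carbonyl. It expected the lost aryl conjugation on the amine side to trim the gain too, but was probably mistaken to assume a net loss, since the ring conjugates with the amine's lone pair in place of the imine's double bond. The forecaster concluded that the step would run downhill.

What does the calculation say about the height? Unless something else is named, barriers are counted from the separated molecules and given in electronic energy, in the gas phase, at ωB97M-V/def2-TZVP//B3LYP-D3(BJ)/def2-SVP. The calculation gives a 28.4 kcal/mol barrier at ωB97M-V/def2-TZVP//B3LYP-D3(BJ)/def2-SVP in the gas phase, in electronic energy, above the separated molecules. The blind forecast of 36.0 kcal/mol for the barrier in electronic energy above the separated molecules at ωB97M-V/def2-TZVP//B3LYP-D3(BJ)/def2-SVP in the gas phase turned out 7.6 kcal/mol too high.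

Is that the only barrier this saddle point has? Each kind of energy quotes its own. The saddle point also carries a 26.4 kcal/mol barrier at ωB97M-V/def2-TZVP//B3LYP-D3(BJ)/def2-SVP in the gas phase, in electronic energy with zero-point energy, above the separated molecules. Next comes a 25.8 kcal/mol barrier at ωB97M-V/def2-TZVP//B3LYP-D3(BJ)/def2-SVP in the gas phase, in enthalpy, above the separated molecules.

The quantity that enters a rate expression is the difference between the saddle point and the starting molecules once all thermal terms are counted. The first free-energy figure is a 39.1 kcal/mol barrier at ωB97M-V/def2-TZVP//B3LYP-D3(BJ)/def2-SVP in the gas phase, in free energy (harmonic, 1 atm), above the separated molecules. A different treatment of the low modes brings a 40.3 kcal/mol barrier at ωB97M-V/def2-TZVP//B3LYP-D3(BJ)/def2-SVP in the gas phase, in free energy (low modes after Grimme, 1 atm), above the separated molecules. A change of standard state gives a 37.2 kcal/mol barrier at ωB97M-V/def2-TZVP//B3LYP-D3(BJ)/def2-SVP in the gas phase, in free energy (harmonic, 1 M), above the separated molecules. The same change, with those low modes, gives a 38.4 kcal/mol barrier at ωB97M-V/def2-TZVP//B3LYP-D3(BJ)/def2-SVP in the gas phase, in free energy (low modes after Grimme, 1 M), above the separated molecules.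

What happens when the geometries stay and the level of theory is exchanged? The barrier in electronic energy above the separated molecules in the gas phase, always with the saddle point and the minima on both sides as optimised at B3LYP-D3(BJ)/def2-SVP, comes to 16.1 kcal/mol at B3LYP-D3(BJ)/def2-SVP, 18.6 kcal/mol at B3LYP-D3(BJ)/6-31G(d), 20.8 kcal/mol at PBE0-D3(BJ)/def2-TZVP, 20.9 kcal/mol at ωB97X-D/def2-SVP and 28.4 kcal/mol at ωB97M-V/def2-TZVP. One by one, set against B3LYP-D3(BJ)/def2-SVP, B3LYP-D3(BJ)/6-31G(d)//B3LYP-D3(BJ)/def2-SVP raises the barrier, counted from the separated molecules, by 2.5 kcal/mol; both barriers are in electronic energy in the gas phase. Next, set against B3LYP-D3(BJ)/def2-SVP, PBE0-D3(BJ)/def2-TZVP//B3LYP-D3(BJ)/def2-SVP raises the barrier, counted from the separated molecules, by 4.7 kcal/mol; both barriers are in electronic energy in the gas phase. Finally, set against B3LYP-D3(BJ)/def2-SVP, ωB97X-D/def2-SVP//B3LYP-D3(BJ)/def2-SVP raises the barrier, counted from the separated molecules, by 4.8 kcal/mol; both barriers are in electronic energy in the gas phase.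

Where does the step lead? The step has a reaction energy of 0.2 kcal/mol at ωB97M-V/def2-TZVP//B3LYP-D3(BJ)/def2-SVP in the gas phase, in electronic energy, between the minima at the two ends of the path. The calculation also holds a reaction energy of -0.2 kcal/mol at B3LYP-D3(BJ)/def2-SVP in the gas phase, in electronic energy, between the minima at the two ends of the path. The step comes with a reaction energy of -3.9 kcal/mol at ωB97M-V/def2-TZVP//B3LYP-D3(BJ)/def2-SVP in the gas phase, in electronic energy, between the separate, relaxed molecules of the two sides. The blind forecast of -5.0 kcal/mol for the reaction energy in electronic energy between the separate, relaxed molecules of the two sides at ωB97M-V/def2-TZVP//B3LYP-D3(BJ)/def2-SVP in the gas phase turned out 1.1 kcal/mol too low, which counts as a hit.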